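Which bonds have to be made and which broken to get across `[CH:5]#[N+:4][NH-:2].CN(C)[C:9]#[N:6]>>CN(C)[c:9]1[nH:2][n:4][cH:5][n:6]1`?

The step drawn here, read from left to right, is a 1,3-dipolar cycloaddition of a nitrile imine to a cyano group. Two bonds form, C5-N6 and N2-C9, and none breaks as drawn. The molecule `[CH:5]#[N+:4][NH-:2]` is a chain of three heavy atoms: C5, bearing one hydrogen, is triply bonded to N4, and N4 is singly bonded to N2, which bears one hydrogen. N4 carries the formal positive charge and N2 the formal negative one. In the other molecule, `CN(C)[C:9]#[N:6]`, C9 holds a dimethylamino group and is triply bonded to N6. The product `CN(C)[c:9]1[n:6][cH:5][n:4][nH:2]1` is a neutral five-membered ring that runs C9, N2, N4, C5, N6, and C5-N4 and N6-C9 are double bonds when that ring is drawn with alternating bonds.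

Every barrier is taken from the separated molecules; no structure was relaxed in a solvent model: each such model acts on the gas-phase geometries as they are; one level serves throughout, B3LYP-D3(BJ)/def2-SVP, and the energies are electronic. This step's barrier stands at 3.5 kcal/mol in the gas phase and at 6.9 kcal/mol in a conductor-like polarizable continuum model of toluene: a change of +3.4 kcal/mol. In the class as counted, 48 steps, the median of the shifts is +2.1 kcal/mol, and +1.2 kcal/mol to +2.6 kcal/mol is the span of eight in ten; this step belongs to those counted and lies above that span. Turning to a further step of this class, the class's rule gives that step's barrier in the conductor-like model of toluene as the one in the gas phase plus 2.1 kcal/mol, in most cases within 0.9 kcal/mol, the farthest that the span runs from its median; no error of a continuum model is in that margin, only the spread of the shift. On the present step 3.5 kcal/mol plus 2.1 kcal/mol comes out at 5.6 kcal/mol, beside 6.9 kcal/mol computed in the conductor-like model of toluene, so that 1.3 kcal/mol lies between the two, outside the margin; had nothing been added, 3.4 kcal/mol would lie between the two.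

How often such an estimate holds was counted on some computed cases of the class; for further cases it may hold less often.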